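Question: for the step `CC(=O)[C:3]#[N+:1][S-:7].CCS(=O)(=O)[C:9]#[N:5]>>CCS(=O)(=O)[c:9]1[s:7][n:1][c:3](C(C)=O)[n:5]1`, which bonds change, how far have they come at the transition state, how high is the barrier, and where does the step end?

Two bonds have to form, C3-N5 and S7-C9. No bond is drawn as broken. C3-N1 and N5-C9 are triple bonds on the left of the arrow, and on the right each of them lies in the new ring. The product is a five-membered ring. Going round it from the sulfur, one meets S7, N1, C3, N5 and C9. C3 carries the acetyl group, and C9 carries the ethylsulfonyl group. On the left, N1 bears a formal positive charge and S7 a formal negative one.

The step drawn here, read from left to right, is a 1,3-dipolar cycloaddition of a nitrile sulfide to a nitrile. Partner A is `CC(=O)[C:3]#[N+:1][S-:7]`, which bears N1, C3 and S7, and partner B is `CCS(=O)(=O)[C:9]#[N:5]`, which bears N5 and C9.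

How long are the forming bonds at the saddle point, and how far has each come? By bond order is meant the Wiberg bond order in the IAO basis, by charge the IAO charge, at B3LYP-D3(BJ)/def2-SVP. The optimised structure has 2.32 Å for C3-N5 and 2.45 Å for S7-C9 at the transition state. The path then ends with a C3-N5 distance of 1.38 Å at the product end of the path and an S7-C9 distance of 1.74 Å. For the forming bonds, the calculation finds a bond order of 0.19 for C3-N5 at the transition state and a bond order of 0.30 for S7-C9. The two bonds drawn as triple stand at a bond order of 2.24 for C3-N1 and a bond order of 2.60 for N5-C9. C3-N5 has covered 14% of the way to its product bond order, and S7-C9 has covered 22% of the way to its product bond order. On average the two forming bonds stand at 18% of their change in bond order, and the saddle point is early. Along the path the bonds change in one stage.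

Which partner gives electrons? Partner A has given up 0.21 e of charge at the transition state, and partner B has taken up 0.21 e of charge at the transition state. On the orbital side, the gap from the HOMO of partner A to the LUMO of partner B at B3LYP-D3(BJ)/def2-SVP, 5.3 eV, is smaller than the gap from the HOMO of partner B to the LUMO of partner A at B3LYP-D3(BJ)/def2-SVP, 6.4 eV.

Now the energies. Unless something else is named, an energy here is an electronic energy at PBE0-D3(BJ)/def2-TZVP on geometries from B3LYP-D3(BJ)/def2-SVP in the gas phase, and a barrier is counted from the complex of the two partners. How high is the barrier? The climb appears in the calculation as a barrier in electronic energy above the complex of the two partners at PBE0-D3(BJ)/def2-TZVP//B3LYP-D3(BJ)/def2-SVP in the gas phase that comes to 3.5 kcal/mol.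

What does it cost to bend each partner into its shape at the saddle point? The electronic distortion energy of partner B at B3LYP-D3(BJ)/def2-SVP in the gas phase, 5.3 kcal/mol, is smaller than that of partner A, 11.0 kcal/mol. Once bent, the partners attract each other with an electronic interaction energy of -21.2 kcal/mol between the two distorted partners at the transition state at B3LYP-D3(BJ)/def2-SVP in the gas phase.

Where does the step end? The two ends of the path are separated by a reaction energy of -63.9 kcal/mol in electronic energy between the minima at the two ends of the path at PBE0-D3(BJ)/def2-TZVP//B3LYP-D3(BJ)/def2-SVP in the gas phase.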